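As drawn, the two partners are `C=O` and `CCOOO`. In the labelled form `[O:5]=[CH2:6]` the carbonyl oxygen O5 is doubly bonded to the methylene carbon C6, which carries only hydrogens. In `C[CH2:1][O:2]OO` the carbon C1 bears a methyl group and is bonded to O2, the inner end of a chain of three oxygens that closes with a hydroxyl hydrogen. The product `C[CH2:1][O:5][CH2:6][O:2]OO` has the carbonyl unit set between C1 and O2. To get there, C6-O2 forms, C1-O5 forms and C1-O2 breaks, while C6-O5 drops to a single bond. The four reacting atoms C1, O2, C6 and O5 make up a ring of four atoms at the transition state.

The forecaster reasoned that O2, with its lone pairs, would act as the nucleophile toward C6. It expected this contact to push charge onto O5, and it expected O5 to attack C1 only once that charge had built up. Because the charged oxygen was thought to be the driving force, the forecaster concluded that C1-O5 would change before C1-O2. From this sequence it pictured a path in two stages, the opening one expected to belong to O2 and C6 and the closing one expected to be the transfer of the ethyl group. The forecaster thought the four-centre geometry and the weak nucleophile should cost energy, and it guessed a barrier accordingly. It judged that the transition state would be central, since it expected the bonds there to be partly made and partly broken in like measure.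

Two conventions come before the path itself. On energies, unless something else is named, an energy here is an electronic energy at B3LYP-D3(BJ)/def2-SVP in the gas phase, and a barrier is counted from the complex of the two partners. On the bonds, by bond order is meant the Wiberg bond order in the IAO basis, by charge the IAO charge.

The path is followed from the reactant end, and the thing to look at there is where O2 stands relative to C6 and where O5 stands relative to C1. In the calculation, at 3% of the stretch of the path in which the bonds change the electronic energy at B3LYP-D3(BJ)/def2-SVP in the gas phase is 15.5 kcal/mol above the complex of the two partners, with C6-O2 at 2.08 Å (bond order 0.15), C1-O5 at 2.65 Å (0.01), C1-O2 at 1.47 Å (0.91).

The next place to inspect is the top of the profile, with the same three bonds in view. There, at 59% of that stretch the energy is 60.3 kcal/mol, with C6-O2 at 1.57 Å (bond order 0.68), C1-O5 at 2.23 Å (0.34), C1-O2 at 2.07 Å (0.36). Two comparisons are available at this geometry: C6-O2 is further along than C1-O5 at the transition state, and at the transition state, C1-O5 is less advanced than C1-O2.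

Where along the path does this summit sit? The blind forecast that the transition state would be central holds: judged by how far the bond changes have come, the transition state is central. As to the sequence of the two bonds at C1, the forecast that C1-O5 would change before C1-O2 along the path has the numbers leaning against it: they put C1-O2 ahead, though not by enough on every measure for a firm call. On the number of stages the result is plain: the forecast that the path would run in two stages does not hold: the path has a single stage.

What remains is the height. The optimised structures yield a barrier of 60.3 kcal/mol in electronic energy above the complex of the two partners at B3LYP-D3(BJ)/def2-SVP in the gas phase. Single-point energies on the same geometries give a barrier of 63.6 kcal/mol in electronic energy above the complex of the two partners at ωB97M-V/def2-TZVP//B3LYP-D3(BJ)/def2-SVP in the gas phase. The blind forecast of 38.0 kcal/mol for the barrier in electronic energy above the complex of the two partners at B3LYP-D3(BJ)/def2-SVP in the gas phase came out 22.3 kcal/mol too low.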